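Look at the left-hand molecule, `[BH3-:1][N+:8](=[CH2:5])c1cc(F)cc(F)c1`, and ask what sits at the atoms that react. Nitrogen N8 carries three groups: a phenyl ring with two fluorines, both meta to N8; a boron, B1, with three hydrogens; and a methylene carbon, C5, joined to N8 by a double bond. The reaction as drawn is `Fc1cc(F)cc([N+:8]([BH3-:1])=[CH2:5])c1>>Fc1cc(F)cc([N:8]([BH2:1])[CH3:5])c1`. The step drawn here, read from left to right, is a hydride shift from boron to carbon in the Lewis adduct of a borane and an imine. The step starts from the Lewis adduct of the borane and the imine, and the B-N bond stays; the saddle point and the path are computed here for that adduct alone, in the gas phase. What formal charges do you see on the left-hand side? A plus charge on N8 and a minus charge on B1, which makes the molecule neutral overall. Which hydrogen is on the move? It is H1, one of the three on B1. Now turn to the product side, `[BH2:1][N:8]([CH3:5])c1cc(F)cc(F)c1`. H1-C5 is the new bond, and B1-H1 is gone: H1 passes from B1 to C5. C5-N8 drops to a single bond. What has C5 become? A methyl carbon, with three hydrogens and N8 as its neighbours. B1 carries two hydrogens and N8. And the charges? The product is drawn with none, and N8 is an amine nitrogen bearing the fluorinated ring, the methyl group and the boryl group. Reaction energies are differences between the reactant and the product, each at its lowest located minimum; the comparison is of electronic energies in the gas phase; one set of geometries, optimised at B3LYP-D3(BJ)/def2-SVP, serves both levels. From B3LYP-D3(BJ)/def2-SVP to B3LYP-D3(BJ)/def2-TZVP this step's reaction energy goes from -33.8 kcal/mol to -32.4 kcal/mol: the reaction energy shifts by +1.4 kcal/mol. For this class (90 counted steps), shifts run from +0.9 kcal/mol to +1.6 kcal/mol in eight cases of ten, with a median of +1.3 kcal/mol; among those counted, this step lies inside that span. Given a further step of the class, the reaction energy at B3LYP-D3(BJ)/def2-TZVP is estimated as the one at B3LYP-D3(BJ)/def2-SVP plus 1.3 kcal/mol; 0.4 kcal/mol is the margin (how far that span reaches from its median); that margin is on the change of level alone. This step by the rule: -33.8 kcal/mol plus 1.3 kcal/mol comes to -32.5 kcal/mol, against -32.4 kcal/mol at B3LYP-D3(BJ)/def2-TZVP; the two values lie 0.1 kcal/mol apart, inside the margin.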